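The forecaster could see the drawn structures and the bonds that change, and it could see no number of the calculation. The reaction as drawn is `C[CH:4](O)[CH2:3][CH:1]=[N+:6]=[CH-:7]>>C[CH:4](O)/[CH:7]=[N:6]\[CH:1]=[CH2:3]`. In the reactant, C4 bears a methyl group and a hydroxyl group and is bonded to C3, a methylene carbon. C3 is bonded to C1, and the chain continues through a double bond to N6, which carries a formal positive charge, and through another double bond to C7, which carries a formal negative charge. In the product, C4 is bonded to C7, C7 is doubly bonded to N6, N6 is singly bonded to C1, and C1 is doubly bonded to C3, now a methylene end. The product carries no formal charges. The bond C4-C7 forms and C4-C3 breaks, while C1-C3 rises to a double bond and C1-N6 drops to a single bond.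

The forecaster reasoned that this is a pure alkyl migration, with C4 walking from one end of a four-atom chain to the other. It reasoned that the electrons of the lost C4-C3 bond would be pushed into the chain. The forecaster pictured a transition state with C4 bridging C3 and C7 through two long partial bonds. It argued that an alkyl group should be a poor migrator compared with hydrogen because the carbon orbital is directional and the strong C4-C3 bond would be given up before the new bond paid back. The forecaster thought that the hydroxyl and methyl groups on C4 should help a little, since a secondary oxygen-bearing carbon could carry some cationic character. It reasoned that delocalization in the reactant should work against the shift. At the transition state the forecaster expected C4-C3 to be stretched well beyond its normal length and C4-C7 to be only slightly longer. It reasoned that bond making and bond breaking should be nearly synchronous in a concerted migration with no intermediate. The forecaster reasoned that the passage to a neutral conjugated imine should release energy and shift the transition state toward the reactant. It argued that the symmetric nature of a migration should keep the transition state close to the midpoint. The forecaster concluded that the transition state would be central.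

Energies come next, and unless something else is named, an energy here is an electronic energy at ωB97M-V/def2-TZVP on geometries from B3LYP-D3(BJ)/def2-SVP in the gas phase, and a barrier is counted from the minimum at the reactant end of the path. For this shift the calculation gives a barrier of 62.1 kcal/mol in electronic energy above the minimum at the reactant end of the path at ωB97M-V/def2-TZVP//B3LYP-D3(BJ)/def2-SVP in the gas phase. The blind forecast of 38.0 kcal/mol for the barrier in electronic energy above the minimum at the reactant end of the path at ωB97M-V/def2-TZVP//B3LYP-D3(BJ)/def2-SVP in the gas phase came out 24.1 kcal/mol too low. The two ends of the path are related by a reaction energy in electronic energy between the minima at the two ends of the path at ωB97M-V/def2-TZVP//B3LYP-D3(BJ)/def2-SVP in the gas phase that comes to -26.6 kcal/mol.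

The saddle point itself has a single imaginary frequency of 484i cm-1. On the breaking side the path runs from a C4-C3 distance of 1.54 Å at the reactant end of the path to a C4-C3 distance of 2.39 Å at the transition state. The forecast of 2.10 Å for C4-C3 came out 0.29 Å too short. On the forming side, the product end has a C4-C7 distance of 1.52 Å at the product end of the path, and the saddle point has a C4-C7 distance of 2.55 Å at the transition state. The forecast of 2.25 Å for C4-C7 came out 0.30 Å too short. Side by side, C4-C7 at the transition state, 2.55 Å, is longer than C4-C3, 2.39 Å. In the motion across the saddle point, of the stretching of the two forming and breaking bonds in the imaginary mode, C4-C7 makes up 59%.

In what comes next, charges are IAO charges and bond orders are Wiberg bond orders in the IAO basis, at B3LYP-D3(BJ)/def2-SVP. The charges appear in pairs along the path. The methylene carbon has -0.26 e on C3 at the reactant end of the path beside -0.32 e on C3 at the transition state. The migrating carbon has 0.12 e on C4 at the reactant end of the path beside 0.11 e on C4 at the transition state. The terminal carbon has -0.24 e on C7 at the reactant end of the path beside -0.22 e on C7 at the transition state.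

The two bonds to the migrating carbon appear as C4-C7 with a bond order of 0.33 and C4-C3 with a bond order of 0.33. Within the chain the saddle point has C1-C3 with a bond order of 1.50 and C1-N6 with a bond order of 1.34. Along the path the bonds change in one stage. In terms of progress, C4-C7 stands at 33% of its change in bond order at the transition state, and C4-C3 stands at 67% of its change in bond order. At the transition state, C4-C7 is less advanced than C4-C3. The two forming and breaking bonds have made 50% of their change in bond order on average at the transition state, with a synchronicity of 0.67 at the transition state. By this measure the shift is less synchronous than the forecaster expected, with bond breaking ahead of bond making. As for the position of the saddle point along the path, the blind forecast that the transition state would be central holds: the transition state is central.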